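Two groups mark the drawn ring of this five-membered ketone: a methyl group and a trimethylsilyl group. With labels on the reacting atoms, the step is `C[Si](C)(C)[C:7]1=[CH:3][C@H:6](C)[C:1](=[O:9])[CH2:8]1>>C[Si](C)(C)[C:7](/[CH:3]=[CH:6]/C)=[CH2:8].[C-:1]#[O+:9]`. As drawn, from left to right, this step is a cheletropic loss of carbon monoxide from a cyclic ketone to a diene.

The carbonyl carbon C1 bears O9 and is bonded within the ring to C6 and to C8. C6 carries the methyl group and a hydrogen, and it is a stereocentre as drawn. C8 is an unsubstituted methylene. C7, the neighbour of C8, carries the trimethylsilyl group and is joined by the ring double bond to C3. C3 bears one hydrogen and is bonded to C6.

The drawn structures also fix the bookkeeping of the bonds. C6-C1 and C8-C1 break. C6-C3 and C7-C8 each rise to a double bond, C3-C7 drops to a single bond, C1-O9 rises to a triple bond, and C1 departs with O9 as carbon monoxide. In the diene on the right of the arrow, the trimethylsilyl group stays on C7, C8 is a terminal methylene, and the methyl group stays on C6, now an alkene carbon.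

What might one anticipate from these structures alone? One would expect the ring to give up C1 through a single transition state with no intermediate, and the forecaster concluded that the path would run in one stage. The forecaster assumed that the step would be somewhat uphill on electronic energy alone, and that its barrier would reflect this. The forecaster reasoned that the methyl group on C6 would make C6-C1 the weaker of the two breaking bonds, and that this bond would stretch first. The forecaster thought that the neighbouring alkene carbon C3 would help C6 as well. The forecaster argued that the silyl group on C7 would help C8 only weakly, and that C8-C1 would break later along the same path. Both bonds should be partly broken at the saddle point, and the forecaster judged that the transition state would be central.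

The path itself can now be followed, and two conventions are needed for it. By bond order is meant the Wiberg bond order in the IAO basis, by charge the IAO charge. Barriers are counted from the minimum at the reactant end of the path; unless something else is named they are given in electronic energy, in the gas phase, at B3LYP-D3(BJ)/def2-SVP.

The place to look is C1, and the discussion keeps to its two ring bonds, C6-C1 and C8-C1. At 25% of the stretch of the path in which the bonds change the electronic energy at B3LYP-D3(BJ)/def2-SVP in the gas phase is 35.4 kcal/mol above the minimum at the reactant end of the path, with C6-C1 at 1.90 Å (bond order 0.71), C8-C1 at 1.71 Å (0.83). The same pair of bonds comes next, at the top of the profile. Where does the transition state lie? The transition state comes at 53% of the stretch of the path in which the bonds change. At 53% of the stretch of the path in which the bonds change the electronic energy at B3LYP-D3(BJ)/def2-SVP in the gas phase is 51.4 kcal/mol above the minimum at the reactant end of the path, with C6-C1 at 2.18 Å (bond order 0.37), C8-C1 at 2.08 Å (0.43). At 53% of that stretch the path is not yet at its end: the energy there lies 23.5 kcal/mol above the minimum at the product end of the path. The step carries a reaction energy of 27.9 kcal/mol in electronic energy between the minima at the two ends of the path at B3LYP-D3(BJ)/def2-SVP in the gas phase.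

How high does the calculation place the saddle point itself? In the calculation, the climb comes out as a 51.4 kcal/mol barrier in electronic energy above the minimum at the reactant end of the path at B3LYP-D3(BJ)/def2-SVP in the gas phase. Beside it stands a 54.5 kcal/mol barrier in electronic energy above the minimum at the reactant end of the path at ωB97M-V/def2-TZVP//B3LYP-D3(BJ)/def2-SVP in the gas phase. The height comes up for comparison here: the blind forecast of 48.0 kcal/mol for the barrier in electronic energy above the minimum at the reactant end of the path at B3LYP-D3(BJ)/def2-SVP in the gas phase lies 3.4 kcal/mol under the calculated value. The blind forecast that the transition state would be central holds: judged by how far the bond changes have come, the transition state is central. On the timing of the two ring bonds at C1, the forecast that C6-C1 would change before C8-C1 along the path has the numbers leaning in its favour: they put C6-C1 ahead, though not by enough on every measure for a firm call. Across the whole path, the forecast that the path would run in one stage holds: the path runs in one stage.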